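Start with the chloro member as drawn: `Cl/[CH:5]=[CH:3]\[CH:9]=[CH2:1].C[C:6]#[C:2]C#N>>C[C:6]1=[C:2](C#N)[CH2:1][CH:9]=[CH:3][C@@H:5]1Cl`. Read the reacting atoms one at a time. C5, one end of the diene, carries the chlorine, and C1, the other end, is a plain methylene end. On the alkyne, C2 carries the cyano group and C6 carries the methyl group. The methoxy member is the same drawing with one group swapped: `CO/[CH:5]=[CH:3]\[CH:9]=[CH2:1].C[C:6]#[C:2]C#N>>CO[C@H:5]1[CH:3]=[CH:9][CH2:1][C:2](C#N)=[C:6]1C`. The methoxy group stands where the chlorine stood, and nothing else in the drawing moves.

The change sits directly on an atom that gains a bond. Two bonds form, C1-C2 and C5-C6. The product has a ring of six atoms. In that ring C9-C3 rises to a double bond, while C3-C5 and C1-C9 drop to single bonds and C2-C6 drops from a triple to a double bond.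

What would a chemist make of the swap before any calculation? The forecaster reasoned that the oxygen lone pair of the methoxy group would be a strong pi donor and would strengthen the bonding of C1 to the cyano-bearing C2. Chlorine was thought to be a weaker pi donor whose inductive pull would partly cancel the activation. The forecaster judged the two groups at C5 to be roughly balanced in size. The forecaster concluded that the methoxy member should have the lower barrier by a moderate margin.

Unless something else is named, an energy here is an electronic energy at ωB97M-V/def2-TZVP on geometries from B3LYP-D3(BJ)/def2-SVP in the gas phase and a barrier is counted from the separated molecules. On the ranking of the two members: the blind forecast that the methoxy member would have the lower barrier holds: the barrier in electronic energy above the separated molecules at ωB97M-V/def2-TZVP//B3LYP-D3(BJ)/def2-SVP in the gas phase for the chloro member, 28.9 kcal/mol, is higher than that for the methoxy member, 25.3 kcal/mol. The blind forecast of 3.0 kcal/mol for the gap by which the methoxy member would lie below the other, both barriers taken in electronic energy above the separated molecules at ωB97M-V/def2-TZVP//B3LYP-D3(BJ)/def2-SVP in the gas phase, came out 0.6 kcal/mol too small, which counts as a hit. Between the two members, the barrier in electronic energy above the separated molecules at ωB97M-V/def2-TZVP//B3LYP-D3(BJ)/def2-SVP in the gas phase of the chloro member lies 3.6 kcal/mol above that of the methoxy member.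

With the barriers in hand, look at each transition state. By bond order is meant the Wiberg bond order in the IAO basis, by charge the IAO charge, at B3LYP-D3(BJ)/def2-SVP. Starting at the changed carbon and its new bond, the two members are about the same in the C5-C6 distance and the charge on C2, all at the transition state. The other new bond is C1-C2, at the opposite end of the diene, and here C1-C2 at the transition state of the methoxy member, 2.35 Å, is shorter than that bond at the transition state of the chloro member, 2.39 Å. Now each member on its own. In the chloro case, C5-C6 at the transition state of the chloro member, 2.22 Å, is shorter than C1-C2, 2.39 Å. In the methoxy case, C5-C6 at the transition state of the methoxy member, 2.22 Å, is shorter than C1-C2, 2.35 Å. The transition state is early in both members.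

Next come the charges on the two carbons that join in C5-C6. On the carbon that carries the group, the charge on C5 at the transition state of the chloro member, -0.13 e, is more negative than that at the transition state of the methoxy member, 0.09 e. On C6, the alkyne carbon that bonds to it, the charge on C6 at the transition state of the methoxy member, -0.01 e, is more negative than that at the transition state of the chloro member, 0.03 e.

The step ends at the closed ring, and there the reaction energy in electronic energy between the separate, relaxed molecules of the two sides at ωB97M-V/def2-TZVP//B3LYP-D3(BJ)/def2-SVP in the gas phase for the methoxy member, -59.6 kcal/mol, is higher than that for the chloro member, -63.3 kcal/mol. With the method that supplied the geometries, the barrier in electronic energy above the separated molecules at B3LYP-D3(BJ)/def2-SVP in the gas phase for the chloro member, 23.1 kcal/mol, is higher than that for the methoxy member, 20.1 kcal/mol.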